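Which bonds have to be made, and which have to lose bond order, in `CC(=O)[N-:4][N+:9](C)=[CH2:2].[CH:8]#[CH:6]>>CC(=O)[N:4]1[N:9](C)[CH2:2][CH:8]=[CH:6]1`?

The step drawn here, read from left to right, is a 1,3-dipolar cycloaddition of an azomethine imine to an alkyne.

The bonds to be made are C2-C8 and N4-C6. C2-N9 drops to a single bond and C8-C6 drops to a double bond, and no bond breaks outright. One molecule is `[CH2:2]=[N+:9](C)[N-:4]C(C)=O`, neutral overall, with two opposite formal charges on its neighbouring nitrogens. Its reacting part is the three-atom chain of C2, N9 and N4. C2 is a methylene end with two hydrogens, joined to N9 by a double bond. N9 carries the positive formal charge and a methyl group, and a single bond links it to N4. N4 carries the negative formal charge and an acetyl group, whose carbonyl carbon stands directly on that nitrogen. The other molecule is ethyne, `[CH:8]#[CH:6]`: C8 and C6 are joined by a triple bond, and each bears one hydrogen and nothing else. The two ends of the chain are the atoms that take up the two alkyne carbons, C2 bonding to C8 and N4 bonding to C6. The methyl group and the acetyl group are drawn unchanged on both sides of the arrow. The product `CC(=O)[N:4]1[CH:6]=[CH:8][CH2:2][N:9]1C` holds a new five-membered ring made of N4, N9, C2, C8 and C6. In that ring C2 is a methylene carbon between N9 and C8, while C8 and C6 share a double bond and bear one hydrogen each. N9 bears the methyl group, N4 bears the acetyl group, and both nitrogens are drawn with zero formal charge.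

Counted from the separated molecules; in this class two molecules meet at the saddle point; all at B3LYP-D3(BJ)/def2-SVP, geometries and harmonic frequencies too, as ideal gases at 298.15 K and 1 atm each.

Added here are the changes in zero-point energy and thermal enthalpy and the entropy term, which is minus the temperature times the change in entropy.

7.5 kcal/mol in electronic energy, 19.0 kcal/mol in free energy: a correction of +11.5 kcal/mol.

Two molecules become one unit at the saddle point, so free motion turns into vibration: the entropy term alone comes to +11.2 kcal/mol.

In the 54 reactions counted for this class the median correction is +13.2 kcal/mol, four in five from +11.7 kcal/mol to +15.0 kcal/mol; here it lies under that range.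

Among these reactions a correction of +13.2 kcal/mol brought the electronic barrier to the one in free energy, within a margin of 1.8 kcal/mol, in at least four cases in five.

Here: 7.5 kcal/mol plus 13.2 kcal/mol makes 20.7 kcal/mol, against 19.0 kcal/mol computed: 1.7 kcal/mol apart, inside the margin; the margin is the longer of that range's two sides from the median, so a reaction beyond the end nearer the median can still lie inside it.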